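At the reactant end of the path, before any bond has started to change, the step stands at the left side of this reaction: `c1ccc(OC[CH2:3][N+:6]#[C-:4])cc1>>c1ccc(OC[CH2:3][C:4]#[N:6])cc1`. The step drawn here, read from left to right, is a rearrangement of an isocyanide to a nitrile.

The reactant, `c1ccc(OC[CH2:3][N+:6]#[C-:4])cc1`, is a short open chain. At one end sits a phenyl ring, a ring of six carbon atoms, attached through an ether oxygen. From that oxygen run two methylene groups in a row, and the second of these is C3. C3 carries two hydrogens, the neighbouring methylene group and N6. N6 is bonded to C3 and, by a triple bond, to the terminal atom C4. As drawn, N6 bears a formal positive charge and C4 a formal negative charge, and C4 has no other neighbour.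

The product, `c1ccc(OC[CH2:3][C:4]#[N:6])cc1`, keeps the phenyl ring, the ether oxygen and both methylene groups as drawn in the reactant. What differs is the order of the two terminal atoms. C3 is bonded to C4, C4 is bonded by a triple bond to N6, and N6 is the terminal atom, with no other neighbour. The product structure carries no formal charges. A single molecule enters the step and a single molecule leaves it.

Two bonds change, and both have C3 at one end: C3-C4 forms and C3-N6 breaks. C4 and N6 are joined by a triple bond in both structures. C3 exchanges one neighbour for another, while its two hydrogens and the neighbouring methylene group stay on it. The ether oxygen is attached to the carbon next to C3, and it is bonded to none of C3, C4 and N6. No atom of the phenyl ring is bonded to any of these three atoms either, and none of the three stands in a ring in either structure.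

The drawn structures fix the two ends of the step and the two bonds that change. How far have C3-C4 and C3-N6 come at the saddle point, and how high does that saddle point stand?

Counted from the minimum at the reactant end of the path, the energies are electronic, at B3LYP-D3(BJ)/def2-SVP in the gas phase; how far a bond has come is measured by the share made of its change in Wiberg bond order from end to end of the path. The step has a barrier of 43.3 kcal/mol and a reaction energy of -20.5 kcal/mol. At the saddle point C3-C4 measures 1.79 Å (bond order 0.55) and C3-N6 measures 1.84 Å (bond order 0.46). At the saddle point the two forming and breaking bonds have come 53% of their way on the mean; its class, 195 steps computed alike, has a median of 61%, with eight of ten from 53% to 62%: this step lies at the lower edge of that span, within a point of its end. Three classes, computed alike and ordered by their median reaction energies, each with that median and, behind it, the median of how far the bonds have come at its saddle points: 1,461 steps of the kind a 1,3-dipolar cycloaddition of a nitrile oxide to an alkene: -34.6 kcal/mol, 26%; this step's own class, 195 steps: -19.3 kcal/mol, 61%; 42 steps of the kind a Chugaev elimination: +2.6 kcal/mol, 45%. A next step of this step's class has 8 points to allow for around the class's median: eight of ten or more of its steps keep within that. At the more reliable ωB97M-V/def2-TZVP the median reaction energy for the 1,3-dipolar cycloaddition of a nitrile oxide to an alkene would be about -45 kcal/mol in place of -34.6 kcal/mol.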